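`COC[N:2]=[N+:1]=[N-:6].N#Cc1cccc([C:9]#[CH:3])c1`

We have two bonds to make on this board, N2-C9 and N6-C3, and none to break. We write the step out in full: `COC[N:2]=[N+:1]=[N-:6].N#Cc1cccc([C:9]#[CH:3])c1>>COC[n:2]1[n:1][n:6][cH:3][c:9]1-c1cccc(C#N)c1`. The step drawn here, read from left to right, is a 1,3-dipolar cycloaddition of an azide to an alkyne.

Take the left side. In `COC[N:2]=[N+:1]=[N-:6]` the chain with the ether oxygen ends on N2, N1 is the middle nitrogen of the three, and N6 is the terminal one. N2 and N6 are the two ends of that row of nitrogens, and N1 takes no new bond. N1-N6 is drawn double. In `[CH:3]#[C:9]c1cccc(C#N)c1` the triple bond C9-C3 carries the aryl ring on C9 and a hydrogen on C3, and the cyano group stands on that ring at the meta position. The labels pair N2 with C9 and N6 with C3, so the aryl ring ends up on the carbon next to the substituted nitrogen. On the right stands `COCn1nncc1-c1cccc(C#N)c1`, with a five-membered ring of three nitrogens and two carbons. The ether chain and the cyano group come through as drawn on both sides.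

Two conventions go on the board before any number. Bond orders are Wiberg bond orders in the IAO basis and charges are IAO charges. Unless something else is named, an energy here is an electronic energy at B3LYP-D3(BJ)/def2-SVP in the gas phase and a barrier is counted from the complex of the two partners. Three things are open for us now: where the transition state lies, how high it stands, and how far the new bonds have come when it is reached.

We put our finger on N2-C9 and N6-C3 and walk along the path from the reactant end. Once 24% of the stretch of the path in which the bonds change lies behind, the electronic energy at B3LYP-D3(BJ)/def2-SVP in the gas phase has come to 18.1 kcal/mol above the complex of the two partners; N2-C9 measures 2.29 Å (bond order 0.19), N6-C3 measures 2.19 Å (0.25). Where does the transition state for forming N2-C9 and N6-C3 lie? The transition state is reached at 30% of the stretch of the path in which the bonds change. What barrier stands on the way to N2-C9 and N6-C3? The calculation finds an 18.6 kcal/mol barrier above the complex of the two partners, in electronic energy at B3LYP-D3(BJ)/def2-SVP in the gas phase. Right beside it stands a 22.6 kcal/mol barrier above the complex of the two partners, in electronic energy at ωB97M-V/def2-TZVP//B3LYP-D3(BJ)/def2-SVP in the gas phase. How far have N2-C9 and N6-C3 come at that transition state? Early or late is judged here by the bond orders: on average the two forming bonds have come 23% of their way at the transition state (early under 40%, late over 60%), which makes it early; the place on the way, in per cent of the stretch, is a second measure. The path has a single stage.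

We stay with N2-C9 and N6-C3 and go on past the barrier. Once 77% of the stretch of the path in which the bonds change lies behind, the electronic energy at B3LYP-D3(BJ)/def2-SVP in the gas phase has come to 21.8 kcal/mol below the complex of the two partners; N2-C9 measures 1.76 Å (bond order 0.85), N6-C3 measures 1.55 Å (1.06). Note that the point at 77% of that stretch is not the path's end: its energy stands 42.3 kcal/mol above the minimum at the product end of the path. The calculation closes with a -64.1 kcal/mol reaction energy between the minima at the two ends of the path, in electronic energy at B3LYP-D3(BJ)/def2-SVP in the gas phase.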